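`C/[N:2]=[CH:8]/[C:5](C(F)(F)F)=[CH:9]\[O:1][SiH:4](C)C`

The two reactions differ in one group, the substituent on C5: trifluoromethyl in `C/[N:2]=[CH:8]/[C:5](C(F)(F)F)=[CH:9]\[O:1][SiH:4](C)C>>C[N:2](/[CH:8]=[C:5](/C(F)(F)F)[CH:9]=[O:1])[SiH:4](C)C` and methyl in `C/[N:2]=[CH:8]/[C:5](C)=[CH:9]\[O:1][SiH:4](C)C>>C[N:2](/[CH:8]=[C:5](/C)[CH:9]=[O:1])[SiH:4](C)C`. Everything else is shared. In each, Si4, with its hydrogen and its two methyl groups, moves from O1 to N2: N2-Si4 forms and O1-Si4 breaks. In the same step C8-C5 and C9-O1 rise to double bonds, while N2-C8 and C5-C9 drop to single bonds.

C5 belongs to neither of the two bonds at silicon. It stands between C8, which bears N2, and C9, which bears O1, two bonds from each of these reacting heteroatoms. Both of its bonds within the chain change order, yet it gains no new neighbour and loses none. The drawings leave the effect of the exchange open. How high is the barrier with each group on C5? Do the two bonds at silicon stand differently at the saddle point? Where does each step end?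

Unless something else is named, an energy here is an electronic energy at ωB97M-V/def2-TZVP on geometries from B3LYP-D3(BJ)/def2-SVP in the gas phase, and a barrier is counted from the reactant at its lowest located minimum. In the calculation, from the methyl member to the trifluoromethyl member the barrier in electronic energy above the reactant at its lowest located minimum at ωB97M-V/def2-TZVP//B3LYP-D3(BJ)/def2-SVP in the gas phase goes down by 3.7 kcal/mol, from 7.5 kcal/mol to 3.8 kcal/mol.

The saddle points come next. Bond orders are Wiberg bond orders in the IAO basis and charges are IAO charges, at B3LYP-D3(BJ)/def2-SVP. On the location of the saddle point along the path, the transition state is central in both members. The forming bond and the breaking bond can then be taken in turn, with the trifluoromethyl structure as the starting case. Which of the two has come further there? N2-Si4 is further along than O1-Si4 at the transition state of the trifluoromethyl member. And with the methyl group on C5? At the transition state of the methyl member, O1-Si4 is less advanced than N2-Si4. Setting the two saddle points side by side, atom by atom and bond by bond, the two members are about the same in the share of its change in bond order that N2-Si4 has made, the share of its change in bond order that O1-Si4 has made, the charge on N2, the charge on O1 and the charge on Si4, all at the transition state.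

Each step ends with silicon on nitrogen and a carbon-oxygen double bond, drawn as `CN(/C=C(\C=O)C(F)(F)F)[SiH](C)C` for the trifluoromethyl member and `C/C(C=O)=C/N(C)[SiH](C)C` for the methyl member. Comparing these end points with their reactants, the reaction energy in electronic energy between the separate, relaxed molecules of the two sides at ωB97M-V/def2-TZVP//B3LYP-D3(BJ)/def2-SVP in the gas phase for the methyl member, 4.4 kcal/mol, is higher than that for the trifluoromethyl member, -0.1 kcal/mol.

A second reading of the two barriers remains: the barrier in electronic energy above the reactant at its lowest located minimum at B3LYP-D3(BJ)/def2-SVP in the gas phase for the methyl member, 4.8 kcal/mol, and that for the trifluoromethyl member, 3.8 kcal/mol, are about the same.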